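The question asks how high the barrier of this step is, and how far that number differs from level to level at the same saddle point.

In `F[C:3]([CH:8]=[CH2:7])=[CH2:4].C[C:2](c1ncco1)=[S:6]>>C[C@:2]1(c2ncco2)[CH2:4][C:3](F)=[CH:8][CH2:7][S:6]1`, fluorine sits on C3, an inner carbon of the diene `[CH2:7]=[CH:8][C:3](=[CH2:4])F`, next to the methylene end C4. The other inner carbon, C8, carries one hydrogen and leads to the second methylene end, C7. In the thiocarbonyl compound `C[C:2](=[S:6])c1ncco1`, C2 carries a methyl group and a five-membered ring holding nitrogen and oxygen, and it is double-bonded to sulfur S6. Two bonds form, C4-C2 and C7-S6, and the product `C[C@:2]1(c2ncco2)[CH2:4][C:3](F)=[CH:8][CH2:7][S:6]1` holds a six-membered ring. C2-S6 drops to a single bond, C3-C8 rises to a double bond, and C4-C3 and C8-C7 each drop to a single bond. The step drawn here, read from left to right, is a hetero-Diels-Alder reaction of a diene with a thiocarbonyl compound.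

The saddle point is endo, and the reacting atoms there form a ring of six atoms. It and the minima on both sides were optimised at B3LYP-D3(BJ)/def2-SVP, and every other level is a single point on those geometries. How high is the barrier at the geometry's own level, and what does each single point give? Here the level is B3LYP-D3(BJ)/def2-SVP in the gas phase, energies are told in electronic energy and a barrier is measured from the separated molecules, save where something else is named.

The optimised saddle point lies at a barrier that comes to 5.8 kcal/mol above the separated molecules, in electronic energy at B3LYP-D3(BJ)/def2-SVP in the gas phase. The first single point brings a barrier that comes to 17.0 kcal/mol above the separated molecules, in electronic energy at B3LYP/6-31G(d)//B3LYP-D3(BJ)/def2-SVP in the gas phase. The next, on another basis set, brings a barrier that comes to 16.7 kcal/mol above the separated molecules, in electronic energy at B3LYP/def2-SVP//B3LYP-D3(BJ)/def2-SVP in the gas phase. A further functional enters with a barrier that comes to 9.2 kcal/mol above the separated molecules, in electronic energy at M06-2X/6-311+G(d,p)//B3LYP-D3(BJ)/def2-SVP in the gas phase. Its second basis set brings a barrier that comes to 11.1 kcal/mol above the separated molecules, in electronic energy at M06-2X/def2-TZVP//B3LYP-D3(BJ)/def2-SVP in the gas phase. The last single point brings a barrier that comes to 11.5 kcal/mol above the separated molecules, in electronic energy at ωB97M-V/def2-TZVP//B3LYP-D3(BJ)/def2-SVP in the gas phase.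

Now the reaction energies, in the same order. The geometry's own level gives a -36.3 kcal/mol reaction energy between the separate, relaxed molecules of the two sides, in electronic energy at B3LYP-D3(BJ)/def2-SVP in the gas phase. The first two single points give a -25.2 kcal/mol reaction energy between the separate, relaxed molecules of the two sides, in electronic energy at B3LYP/6-31G(d)//B3LYP-D3(BJ)/def2-SVP in the gas phase and a -26.2 kcal/mol reaction energy between the separate, relaxed molecules of the two sides, in electronic energy at B3LYP/def2-SVP//B3LYP-D3(BJ)/def2-SVP in the gas phase. The next two give a -39.7 kcal/mol reaction energy between the separate, relaxed molecules of the two sides, in electronic energy at M06-2X/6-311+G(d,p)//B3LYP-D3(BJ)/def2-SVP in the gas phase and a -38.1 kcal/mol reaction energy between the separate, relaxed molecules of the two sides, in electronic energy at M06-2X/def2-TZVP//B3LYP-D3(BJ)/def2-SVP in the gas phase. The last gives a -40.6 kcal/mol reaction energy between the separate, relaxed molecules of the two sides, in electronic energy at ωB97M-V/def2-TZVP//B3LYP-D3(BJ)/def2-SVP in the gas phase.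

What separates each barrier from that of the geometry's own level? For the first single point, going from B3LYP-D3(BJ)/def2-SVP to B3LYP/6-31G(d)//B3LYP-D3(BJ)/def2-SVP, in electronic energy in the gas phase, raises the barrier, counted from the separated molecules, by 11.2 kcal/mol. For the next pair of levels, the smaller basis set comes first. Here, going from B3LYP-D3(BJ)/def2-SVP to M06-2X/6-311+G(d,p)//B3LYP-D3(BJ)/def2-SVP, in electronic energy in the gas phase, raises the barrier, counted from the separated molecules, by 3.4 kcal/mol. With the second basis set, going from B3LYP-D3(BJ)/def2-SVP to M06-2X/def2-TZVP//B3LYP-D3(BJ)/def2-SVP, in electronic energy in the gas phase, raises the barrier, counted from the separated molecules, by 5.3 kcal/mol. For the last single point, going from B3LYP-D3(BJ)/def2-SVP to ωB97M-V/def2-TZVP//B3LYP-D3(BJ)/def2-SVP, in electronic energy in the gas phase, raises the barrier, counted from the separated molecules, by 5.7 kcal/mol. One term remains within the geometry's own level: at B3LYP-D3(BJ)/def2-SVP, in electronic energy, the D3(BJ) dispersion term lowers the barrier, counted from the separated molecules, by 10.9 kcal/mol.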